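Let me look at what is drawn. I have `C[C:4](c1ccccc1)=[N+:1]=[N-:9]` and `FC(F)(F)[C:3]#[CH:5]`. In the first molecule C4 carries a methyl group and a phenyl group, and it is bonded to N1. N1 is bonded in turn to the terminal nitrogen N9. That gives me a chain of three atoms with C4 and N9 at its ends. In the second molecule a triple bond joins C3 and C5. C3 carries the trifluoromethyl group. C5 carries one hydrogen.

Each molecule offers two ends, so two pairings exist. I write them both down.

One pairing joins C4 to C3 and N9 to C5. That is the path named substituted carbon at carbon, drawn as `C[C:4](c1ccccc1)=[N+:1]=[N-:9].FC(F)(F)[C:3]#[CH:5]>>C[C@@:4]1(c2ccccc2)[N:1]=[N:9][CH:5]=[C:3]1C(F)(F)F`. Its product is `C[C@@:4]1(c2ccccc2)[N:1]=[N:9][CH:5]=[C:3]1C(F)(F)F`. In that ring the carbon with the methyl and phenyl groups is bonded to the carbon with the trifluoromethyl group, and the carbon with the hydrogen is bonded to N9.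

The other pairing joins C4 to C5 and N9 to C3. That is the path named substituted carbon at nitrogen, and its product is `C[C@@:4]1(c2ccccc2)[CH:5]=[C:3](C(F)(F)F)[N:9]=[N:1]1`. In that ring the trifluoromethyl group stands on the carbon bonded to N9.

Both products are rings of five atoms. On each path two bonds form, C4-N1 drops to a single bond, and C3-C5 drops to a double bond. I have the fork. I commit to these two paths and nothing else.

Before any number, I ask what one would expect from these structures. The forecaster reasoned that the methyl and phenyl groups would raise the filled frontier orbital of the three-atom chain. It reasoned that the largest coefficient of that orbital would lie on C4. The forecaster thought that the trifluoromethyl group would make the empty orbital of the other molecule low in energy, with its largest coefficient on C5. The best overlap should then pair C4 with C5 and N9 with C3. The forecaster argued that a bond from C4 to C3 would force two heavily substituted centres together. Pairing C4 with C5 should leave the trifluoromethyl group next to the small N9. The forecaster expected that the substituted carbon at nitrogen path would have the lower barrier.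

Now the energies: energies are given in electronic energy at ωB97M-V/def2-TZVP//B3LYP-D3(BJ)/def2-SVP in the gas phase and a barrier is counted from the separated molecules, unless something else is named. The blind forecast that the substituted carbon at nitrogen path would have the lower barrier does not hold: the barrier in electronic energy above the separated molecules at ωB97M-V/def2-TZVP//B3LYP-D3(BJ)/def2-SVP in the gas phase on the substituted carbon at nitrogen path, 9.5 kcal/mol, and that on the substituted carbon at carbon path, 9.8 kcal/mol, are about the same.

I want the gap on its own. The barrier in electronic energy above the separated molecules at ωB97M-V/def2-TZVP//B3LYP-D3(BJ)/def2-SVP in the gas phase of the substituted carbon at carbon path and that of the substituted carbon at nitrogen path lie 0.3 kcal/mol apart, which counts as about the same. The substituted carbon at nitrogen path and the substituted carbon at carbon path lie too close to name a winner.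

I go to the saddle points next. First the terms: by bond order is meant the Wiberg bond order in the IAO basis, by charge the IAO charge, at B3LYP-D3(BJ)/def2-SVP.

I start with the pair C4-C3 and N9-C5. The optimised structure has 2.33 Å for C4-C3 and 2.24 Å for N9-C5 at the transition state of the substituted carbon at carbon path. At the transition state of the substituted carbon at carbon path, C4-C3 and N9-C5 are about equally far along.

Now the pair C4-C5 and N9-C3. Here I read 2.23 Å for C4-C5 and 2.31 Å for N9-C3 at the transition state of the substituted carbon at nitrogen path.

Where does the saddle point stand along each path? The transition state is early in both paths.

Next the charges. I begin with the ends of the three-atom chain. The two paths are about the same in the charge on C4 and the charge on N9, all at the transition state.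

Then C3 and C5. On the substituted carbon at carbon path I read C3 with a charge of -0.15 e at the transition state of the substituted carbon at carbon path and C5 with a charge of -0.18 e. On the substituted carbon at nitrogen path I read C3 with a charge of -0.14 e at the transition state of the substituted carbon at nitrogen path and C5 with a charge of -0.19 e.

Now the products. The reaction energy in electronic energy between the separate, relaxed molecules of the two sides at ωB97M-V/def2-TZVP//B3LYP-D3(BJ)/def2-SVP in the gas phase on the substituted carbon at nitrogen path, -57.8 kcal/mol, and that on the substituted carbon at carbon path, -57.8 kcal/mol, are about the same.

One pair of barriers remains. The barrier in electronic energy above the separated molecules at B3LYP-D3(BJ)/def2-SVP in the gas phase on the substituted carbon at nitrogen path, 7.0 kcal/mol, is higher than that on the substituted carbon at carbon path, 5.8 kcal/mol.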